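`c1ccc([N-:9][N+:5]#[CH:8])cc1.CC(=O)N[CH:4]=[CH2:7]`

We have two bonds to make on this board, C8-C7 and N9-C4, in the step `c1ccc([N-:9][N+:5]#[CH:8])cc1.CC(=O)N[CH:4]=[CH2:7]>>CC(=O)N[C@@H:4]1[N:9](c2ccccc2)[N:5]=[CH:8][CH2:7]1`. The step drawn here, read from left to right, is a 1,3-dipolar cycloaddition of a nitrile imine to an alkene. Nothing on the drawing has to break outright. C8-N5 is drawn triple on the left and double on the right, and C7-C4 drops to a single bond.

Let us read the left side atom by atom. In `c1ccc([N-:9][N+:5]#[CH:8])cc1` we have a chain of three atoms: C8, which carries one hydrogen, then N5 with its formal positive charge, then N9 with its formal negative charge and a phenyl ring. In `CC(=O)N[CH:4]=[CH2:7]` the alkene is C4 and C7: C4 carries the amide nitrogen, and C7 is a methylene end. On the right, `CC(=O)N[C@H:4]1[CH2:7][CH:8]=[N:5][N:9]1c1ccccc1` holds a five-membered ring, with N5, N9, C4, C7 and C8 in that order around it, the phenyl ring on N9, the amide nitrogen on C4, and a double bond between N5 and C8. The new ring pairs the ends of the chain with the two alkene carbons: C8 with C7, N9 with C4.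

What we want from the calculation is a height, a place on the path, and an order of events for the two new bonds. We need a common footing for the numbers. Unless something else is named, barriers are counted from the complex of the two partners and given in electronic energy, in the gas phase, at B3LYP-D3(BJ)/def2-SVP. For our talk of bonds, bond orders are Wiberg bond orders in the IAO basis.

How high is the climb out of the complex? The calculation finds a barrier of 6.9 kcal/mol above the complex of the two partners, in electronic energy at B3LYP-D3(BJ)/def2-SVP in the gas phase. Beside it stands a barrier of 10.2 kcal/mol above the complex of the two partners, in electronic energy at ωB97M-V/def2-TZVP//B3LYP-D3(BJ)/def2-SVP in the gas phase.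

Where on the path does the transition state lie? The transition state comes at 22% of the stretch of the path in which the bonds change. And how do we grade that position by the bonds themselves? Early or late is judged here by the bond orders: on average the two forming bonds have come 20% of their way at the transition state (early under 40%, late over 60%), which makes it early; the place on the way, in per cent of the stretch, is a second measure.

Do C8-C7 and N9-C4 change together, or one after the other? Along the path C8-C7 changes before N9-C4. At which point is each of them half changed? C8-C7 is half changed at 35% of the stretch of the path in which the bonds change. N9-C4 is half changed at 65% of that stretch. Along the path the bonds change in one stage.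

Now we walk along the path with our eyes on four atoms: C8 and C7 in one pair, N9 and C4 in the other. 52% into the stretch of the path in which the bonds change, the electronic energy at B3LYP-D3(BJ)/def2-SVP in the gas phase stands at 10.9 kcal/mol below the complex of the two partners; C8-C7 is 1.74 Å long (bond order 0.82), N9-C4 is 2.41 Å long (0.37). Next we read C8-C7 and N9-C4 once again. 97% into that stretch the energy stands at -44.0 kcal/mol; C8-C7 is 1.51 Å long (bond order 1.01), N9-C4 is 1.65 Å long (0.83). The path goes on beyond the point at 97% of that stretch: the energy there is still 11.9 kcal/mol above the minimum at the product end of the path. The calculation puts the step at a reaction energy of -55.9 kcal/mol between the minima at the two ends of the path, in electronic energy at B3LYP-D3(BJ)/def2-SVP in the gas phase.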